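`C/[C:4](=[CH:6]/[C:7](C1CCCC1)=[O:9])[O:3][CH:5]=O`

O9-C5 has to form and O3-C5 has to break in `C/[C:4](=[CH:6]/[C:7](C1CCCC1)=[O:9])[O:3][CH:5]=O>>C[C:4](/[CH:6]=[C:7](/C1CCCC1)[O:9][CH:5]=O)=[O:3]`. As drawn, from left to right, this step is a 1,5-shift of an acyl group between the two oxygens of an enol ester of a 1,3-dicarbonyl compound.

Reactant, read off the drawing: C4 carries a methyl group, O3 and a double bond to C6. C6 carries one hydrogen and a single bond to C7. C7 is a ketone carbon, bearing the cyclopentyl group and a double bond to O9. O3 links C4 to C5, and C5 carries one hydrogen and a doubly bonded oxygen that has no label. Across the double bond between C4 and C6, O3 and C7 are drawn on the same side, with the methyl group opposite O3. The chain O3, C4, C6, C7, O9 runs through five atoms. C5 hangs on its O3 end, and the O9 end carries nothing beyond its double bond to C7.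

C5 changes partner: it gives up O3 and takes O9, keeping its hydrogen and its doubly bonded oxygen. Four further bonds change in the drawing. C7-C6 rises to a double bond and O9-C7 drops to a single bond. C4-O3 rises to a double bond and C6-C4 drops to a single bond. The methyl group stays on C4 and the cyclopentyl group stays on C7.

What is new in the product: O9 now links C7 to C5, C7 bears a double bond to C6, and C4 is a methyl ketone carbon. Across the new double bond, O9 and C4 are drawn on the same side.

Counted from the reactant at its lowest located minimum; in this class one molecule passes through the saddle point; all at B3LYP-D3(BJ)/def2-SVP in the gas phase, the geometries and harmonic frequencies too. The energy that vibrations keep at absolute zero, the zero-point energy, differs between starting point and saddle point: that difference is added. 12.1 kcal/mol in electronic energy, 11.9 kcal/mol with zero-point energy: a correction of -0.2 kcal/mol. 213 reactions of the class are counted: their median correction is -0.5 kcal/mol, and four of five run from -0.9 kcal/mol to -0.3 kcal/mol. A margin of 0.4 kcal/mol around the electronic barrier less 0.5 kcal/mol took in at least four in five of these reactions: keep it for a further reaction. For this reaction the median correction gives 11.6 kcal/mol, the computed barrier 11.9 kcal/mol: a gap of 0.3 kcal/mol, inside the margin.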